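The bonds to be made and altered in this step are named by the atom labels of the reaction as drawn: `CC(C)C[C:1]([C:5](C)=[O:9])=[C:6]=[O:4].C[CH:7]=[O:10]>>CC(C)C[C:1]1=[C:5](C)[O:9][C@@H:7](C)[O:10][C:6]1=[O:4]`. As drawn, from left to right, this step is a [4+2] cycloaddition of an alpha-oxoketene with a carbonyl compound to a 1,3-dioxin-4-one. Two bonds form: O9-C7 joins the acetyl oxygen of the ketene to the carbonyl carbon of acetaldehyde, and C6-O10 joins the central ketene carbon to the aldehyde oxygen. In the ketene, C1 carries an isobutyl group, attached through its methylene end, and is singly bonded to C5, the acetyl carbon, which bears a methyl group and the oxygen O9. C1 is also doubly bonded to C6, which is doubly bonded in turn to O4. The atoms O9, C5, C1 and C6 make a chain of four atoms with a double bond at each end. Acetaldehyde supplies a unit of two atoms: C7, which bears a methyl group and a hydrogen, doubly bonded to O10. Within the chain, O9-C5 drops to a single bond, C1-C6 drops to a single bond, and C5-C1 rises to a double bond. In the aldehyde unit, C7-O10 drops to a single bond. O4 stays on C6, drawn with a double bond on both sides of the arrow, and the drawing shows no change there. No atom leaves either molecule. The drawn structures give the connectivity at the two ends of the step and leave the timing of these changes open. New in the product is a six-membered ring of C1, C5, O9, C7, O10 and C6. Its ring double bond lies between C1 and C5, and C7 is now a stereocentre, drawn in one configuration, with two ring oxygens on it. B3LYP-D3(BJ)/def2-SVP for energies, geometries and harmonic frequencies alike, ideal gases at 298.15 K and 1 atm each; in this class two molecules meet at the saddle point, and barriers count from the separated molecules. From electronic to Gibbs free energy a barrier adds three changes: zero-point energy, thermal enthalpy, and entropy times minus the temperature. 3.1 kcal/mol in electronic energy, 19.0 kcal/mol in free energy: a correction of +15.9 kcal/mol. Two molecules become one unit at the saddle point, so free motion turns into vibration: the entropy term alone comes to +14.9 kcal/mol. In the 66 reactions counted for this class the median correction is +15.2 kcal/mol, four in five from +14.0 kcal/mol to +16.2 kcal/mol; here it lies inside that range. For a further reaction of the class: its electronic barrier plus 15.2 kcal/mol, margin 1.2 kcal/mol: enough in at least four of five counted reactions. Here: 18.3 kcal/mol by the sum, 19.0 kcal/mol by the calculation: 0.7 kcal/mol apart, inside the margin.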